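I start from the drawing: `C[C:7](C)=[N+:9]=[N-:4].FC(F)[C:8]#[CH:3]>>C[C:7]1(C)[N:9]=[N:4][CH:3]=[C:8]1C(F)F`. C7 carries two methyl groups and is bonded to N9, and N9 is bonded to the end nitrogen N4. On the other partner, C8 carries the difluoromethyl group and C3 carries a single hydrogen. Now I commit to the bonds. C7-C8 forms. N4-C3 forms. C7-N9 drops to a single bond. C8-C3 is drawn triple on the left and double on the right. The product holds a ring of five atoms: C7, N9, N4, C3 and C8.

The step drawn here, read from left to right, is a 1,3-dipolar cycloaddition of a diazo compound to an alkyne.

I pin down where the structures come from. The saddle point and the minima on both sides were optimised at B3LYP-D3(BJ)/def2-SVP, and at that saddle point the reacting atoms form a ring of five atoms. Every other level here is a single point on those structures. That leaves me three questions. How high is the barrier? What does each other level do to it? What does the reaction energy come to at each level? I fix the convention before any number: unless something else is named, barriers are counted from the separated molecules and given in electronic energy, in the gas phase, at B3LYP-D3(BJ)/def2-SVP.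

I take the shifts before the barriers themselves. I begin with B3LYP/6-31G(d). Going from B3LYP-D3(BJ)/def2-SVP to B3LYP/6-31G(d)//B3LYP-D3(BJ)/def2-SVP, in electronic energy in the gas phase, raises the barrier, counted from the separated molecules, by 6.1 kcal/mol. Then I turn to PBE0-D3(BJ)/def2-SVP, which carries the basis set of the optimisation level. Going from B3LYP-D3(BJ)/def2-SVP to PBE0-D3(BJ)/def2-SVP//B3LYP-D3(BJ)/def2-SVP, in electronic energy in the gas phase, moves the barrier, counted from the separated molecules, by 0.2 kcal/mol: the two values count as about the same. For the last one I keep that functional and take the other basis set, PBE0-D3(BJ)/def2-TZVP. Going from B3LYP-D3(BJ)/def2-SVP to PBE0-D3(BJ)/def2-TZVP//B3LYP-D3(BJ)/def2-SVP, in electronic energy in the gas phase, raises the barrier, counted from the separated molecules, by 3.1 kcal/mol.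

Now the barriers themselves, in that order. My starting point is a barrier that comes to 3.1 kcal/mol in electronic energy above the separated molecules at B3LYP-D3(BJ)/def2-SVP in the gas phase. The first single point brings a barrier that comes to 9.2 kcal/mol in electronic energy above the separated molecules at B3LYP/6-31G(d)//B3LYP-D3(BJ)/def2-SVP in the gas phase. The next entry in my notes is a barrier that comes to 2.9 kcal/mol in electronic energy above the separated molecules at PBE0-D3(BJ)/def2-SVP//B3LYP-D3(BJ)/def2-SVP in the gas phase. The final single point leaves me with a barrier that comes to 6.2 kcal/mol in electronic energy above the separated molecules at PBE0-D3(BJ)/def2-TZVP//B3LYP-D3(BJ)/def2-SVP in the gas phase.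

I take the reaction energies in the same sequence. The step starts my list with a -61.7 kcal/mol reaction energy in electronic energy between the separate, relaxed molecules of the two sides at B3LYP-D3(BJ)/def2-SVP in the gas phase. The first single point brings a -57.8 kcal/mol reaction energy in electronic energy between the separate, relaxed molecules of the two sides at B3LYP/6-31G(d)//B3LYP-D3(BJ)/def2-SVP in the gas phase. Next I write down a -69.9 kcal/mol reaction energy in electronic energy between the separate, relaxed molecules of the two sides at PBE0-D3(BJ)/def2-SVP//B3LYP-D3(BJ)/def2-SVP in the gas phase. My final entry is a -65.4 kcal/mol reaction energy in electronic energy between the separate, relaxed molecules of the two sides at PBE0-D3(BJ)/def2-TZVP//B3LYP-D3(BJ)/def2-SVP in the gas phase.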